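Study note on one step: `CO[C:7](=O)[C@:2]1(C)[CH:5]=[CH:1][C:3](C#N)=[CH:6]1>>CO[C:7](=O)[C@@H:6]1[C:2](C)=[CH:5][CH:1]=[C:3]1C#N`.

The forecaster pictured a bridged transition state with C7 sitting above the ring edge between C2 and C6 and partly bonded to both.

Reading the drawing itself: the ring has five carbons, in the order C2, C5, C1, C3, C6. On the left, C2 is quaternary and bears the methyl group and the ester group, whose carbonyl carbon is C7. C3 bears the cyano group, C6 bears a hydrogen, and the ring double bonds are C1-C5 and C3-C6. On the right, the ester group is attached to C6, which keeps its hydrogen, and C2 bears only the methyl group. C7-C2 breaks and C7-C6 forms. C2-C5 and C1-C3 rise to double bonds, while C1-C5 and C3-C6 drop to single bonds.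

As drawn, from left to right, this step is a [1,5]-sigmatropic shift of an acyl group around a cyclopentadiene ring.

The forecaster reasoned that the empty pi orbital of the carbonyl should lower the energy of the three-centre array. It reasoned that carbonyl groups should migrate more easily than plain alkyl groups. The methyl group on C2 should help by stabilizing the developing double bond there. The cyano group on C3 should weaken the donation from the ring and raise the barrier slightly. The forecaster inferred its barrier estimate from the favourable carbonyl participation. It pictured a nearly symmetric transition state in an essentially central position. The forecaster reasoned that the product should be somewhat more stable than the reactant. It inferred that this should pull the transition state a bit toward the reactant side and leave C7-C2 slightly shorter than C7-C6.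

Now the calculation. Here the level is M06-2X/def2-TZVP//B3LYP-D3(BJ)/def2-SVP in the gas phase, energies are told in free energy (low modes after Grimme, 1 M) and a barrier is measured from the reactant at its lowest located minimum, save where something else is named. The path runs in one stage. Two media make a side check on the climb. At B3LYP-D3(BJ)/def2-SVP, in electronic energy, the SMD (solvation model based on density) continuum model of acetonitrile in place of the gas phase lowers the barrier, counted from the reactant at its lowest located minimum, by 1.6 kcal/mol. For the other medium, at B3LYP-D3(BJ)/def2-SVP, in electronic energy, the SMD (solvation model based on density) continuum model of toluene in place of the gas phase moves the barrier, counted from the reactant at its lowest located minimum, by 0.8 kcal/mol: the two values count as about the same. Back to the main question of how high the step is. On the geometries optimised at B3LYP-D3(BJ)/def2-SVP, the saddle point's and those of the minima on both sides, the barrier in free energy (low modes after Grimme, 1 M) above the reactant at its lowest located minimum in the gas phase comes to 25.0 kcal/mol at B3LYP-D3(BJ)/def2-SVP, 25.7 kcal/mol at B3LYP-D3(BJ)/def2-TZVP, 24.1 kcal/mol at PBE0-D3(BJ)/def2-TZVP, 27.6 kcal/mol at ωB97X-D/6-311+G(d,p) and 26.2 kcal/mol at M06-2X/def2-TZVP. The blind forecast of 26.0 kcal/mol for the barrier in free energy (low modes after Grimme, 1 M) above the reactant at its lowest located minimum at M06-2X/def2-TZVP//B3LYP-D3(BJ)/def2-SVP in the gas phase proved 0.2 kcal/mol too low, which counts as a hit. Comparing the two ends of the step, the calculation gives a reaction energy of -4.8 kcal/mol at M06-2X/def2-TZVP//B3LYP-D3(BJ)/def2-SVP in the gas phase, in free energy (low modes after Grimme, 1 M), between the reactant and the product, each at its lowest located minimum.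

Next, the geometry, beginning with the bond that breaks. The optimised structures have a C7-C2 distance of 1.53 Å at the reactant end of the path, and then a C7-C2 distance of 1.92 Å at the transition state. The forecast of 2.15 Å for C7-C2 proved 0.23 Å too long. Over to the bond that forms, where the saddle point has a C7-C6 distance of 1.92 Å, against a C7-C6 distance of 1.53 Å at the product end of the path. The blind forecast of 2.25 Å for C7-C6 at the transition state proved 0.33 Å too long. Side by side, C7-C6 at the transition state, 1.92 Å, and C7-C2, 1.92 Å, are about the same.

Lengths alone leave out the electrons, so on to bond orders and charges. The charges are IAO charges and the bond orders are of Wiberg's kind, in the IAO basis, at B3LYP-D3(BJ)/def2-SVP. The two bonds to the migrating carbon show a bond order of 0.40 for C7-C6 at the transition state and a bond order of 0.42 for C7-C2. On the ring, the pair that ends up double shows a bond order of 1.29 for C2-C5 and a bond order of 1.32 for C3-C1. The pair that ends up single shows a bond order of 1.31 for C6-C3 and a bond order of 1.50 for C1-C5. The migrating carbon carries 0.52 e on C7 at the reactant end of the path and 0.52 e on C7 at the transition state. The carbon it leaves carries -0.01 e on C2 at the reactant end of the path and 0.03 e on C2 at the transition state, and the carbon it reaches carries -0.10 e on C6 at the reactant end of the path and -0.13 e on C6 at the transition state.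

How far along is the saddle point? C7-C6 has covered 43% of the way to its product bond order, and C7-C2 has covered 55% of the way to its product bond order. On average the two forming and breaking bonds stand at 49% of their change in bond order. The blind forecast that the transition state would be central holds: this is a central transition state.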